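`CS[C:8](=[S:5])[O:7][c:3]1ccc(-c2ccncc2)cc1`

C3-S5 has to form and C3-O7 has to break in `CS[C:8](=[S:5])[O:7][c:3]1ccc(-c2ccncc2)cc1>>CS[C:8]([S:5][c:3]1ccc(-c2ccncc2)cc1)=[O:7]`. The step drawn here, read from left to right, is a 1,3 shift of an aryl group from oxygen to sulfur in O-aryl thiono compounds.

A sceptic reads the drawing closely before asking anything else. C3 is a carbon of a benzene ring, and a pyridine ring stands para to it. O7 links C3 to C8, and C8 carries S5 through a double bond and also bears a methylthio group. C8 stays bonded to O7 and to S5 on both sides of the arrow. As drawn, O7-C8 rises to a double bond and C8-S5 drops to a single bond. No bond inside the pyridine ring or the methylthio group changes in the drawing.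

What has to be known? Is there an intermediate on the way from one side of the arrow to the other? Along the computed route, the path has a single stage. Everything then rests on one structure. What are its dimensions? The optimised transition state has 2.30 Å for C3-S5 and 1.86 Å for C3-O7 at the transition state. For reference, the path starts from a C3-O7 distance of 1.39 Å at the reactant end of the path and arrives at a C3-S5 distance of 1.78 Å at the product end of the path.

How far has each bond come? Bond orders are Wiberg bond orders in the IAO basis and charges are IAO charges, at B3LYP-D3(BJ)/def2-SVP. The saddle point carries a C3-S5 bond order of 0.53 at the transition state and a C3-O7 bond order of 0.43. At C8, the same structure has an O7-C8 bond order of 1.42 and a C8-S5 bond order of 1.32. In the calculation, C3-S5 has made 52% of its change in bond order, and C3-O7 has made 54% of its change in bond order. Which of the two has come further? At the transition state, C3-O7 and C3-S5 are about equally far along. Where, then, does this structure lie between reactant and product? On average the two forming and breaking bonds stand at 53% of their change in bond order at the transition state, and the saddle point is central.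

Is this a genuine saddle point, and what moves in it? The structure has a single imaginary frequency of 567i cm-1. C3-O7 makes up 73% of the stretching of the two forming and breaking bonds in the imaginary mode.

How does charge shift between the two atoms that trade places on C3? The sulfur starts and continues as S5 with a charge of -0.15 e at the reactant end of the path and S5 with a charge of -0.03 e at the transition state. The oxygen appears as O7 with a charge of -0.29 e at the reactant end of the path and O7 with a charge of -0.37 e at the transition state.

Now the energy, and the sceptic asks what it is counted against. Unless something else is named, an energy here is an electronic energy at ωB97M-V/def2-TZVP on geometries from B3LYP-D3(BJ)/def2-SVP in the gas phase and a barrier is counted from the reactant at its lowest located minimum. How high is the saddle point, and how much hangs on the choice of functional? In the calculation, with the saddle point and the minima on both sides kept as optimised at B3LYP-D3(BJ)/def2-SVP, the barrier in electronic energy above the reactant at its lowest located minimum in the gas phase comes to 39.7 kcal/mol at B3LYP-D3(BJ)/def2-SVP, 38.9 kcal/mol at B3LYP-D3(BJ)/6-31G(d), 43.6 kcal/mol at M06-2X/def2-TZVP, 40.5 kcal/mol at PBE0-D3(BJ)/def2-SVP and 41.2 kcal/mol at ωB97M-V/def2-TZVP. Does a surrounding continuum move that height? At B3LYP-D3(BJ)/def2-SVP, in electronic energy, a conductor-like polarizable continuum model of acetonitrile in place of the gas phase moves the barrier, counted from the reactant at its lowest located minimum, by 1.0 kcal/mol: the two values count as about the same. Where does the step end? The calculation gives a reaction energy of -14.8 kcal/mol at ωB97M-V/def2-TZVP//B3LYP-D3(BJ)/def2-SVP in the gas phase, in electronic energy, between the reactant and the product, each at its lowest located minimum.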